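The reaction as drawn is `C[S:3]Cc1ccco1.C/C=C/[CH2:2][Cl:6]>>C/C=C/[CH2:2][S@@+:3](C)Cc1ccco1.[Cl-:6]`. On the left, S3 carries a methyl group and a methylene group joined to a furan ring, a ring of five atoms with one oxygen. C2 is a methylene carbon bonded to Cl6 and to one carbon of a carbon-carbon double bond, and the far end of that double bond bears a methyl group. On the right, S3 bears three carbon groups and a formal positive charge, and Cl6 stands alone as chloride. S3-C2 forms and C2-Cl6 breaks. The step drawn here, read from left to right, is a bimolecular alkylation of a sulfide by an alkyl halide to a sulfonium salt.

From these structures one would expect the double bond beside C2 to lower the barrier, since it should conjugate with the partial bonds of the transition state. The forecaster reasoned that a soft and polarizable sulfur would pair well with a soft carbon, and that the furan ring would neither hinder the approach nor draw much density from S3. Chloride was thought to be a moderately good leaving group. The forecaster argued that a neutral nucleophile would have to generate charge from nothing, and it expected a barrier below that of a simple primary alkyl chloride yet above that of a methyl halide meeting a strong anionic nucleophile. For the products the forecaster reasoned that the new carbon-sulfur bond would be weaker than the carbon-chlorine bond lost, and that solvation would only partly compensate for the ions. It concluded that the reaction energy should be positive.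

Energies are given in electronic energy at ωB97M-V/def2-TZVP//B3LYP-D3(BJ)/ma-def2-SVP (with p functions on hydrogen) in a conductor-like polarizable continuum model of acetonitrile, unless something else is named, and a barrier is counted from the separated molecules; the geometries were optimised in that medium too. The optimised saddle point carries a 16.9 kcal/mol barrier in electronic energy above the separated molecules at ωB97M-V/def2-TZVP//B3LYP-D3(BJ)/ma-def2-SVP (with p functions on hydrogen) in a conductor-like polarizable continuum model of acetonitrile. The blind forecast of 22.0 kcal/mol for the barrier in electronic energy above the separated molecules at ωB97M-V/def2-TZVP//B3LYP-D3(BJ)/ma-def2-SVP (with p functions on hydrogen) in a conductor-like polarizable continuum model of acetonitrile was 5.1 kcal/mol too high.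

That figure depends on where the count begins. A second starting point is the minimum at the reactant end, and for the same saddle point the calculation yields a 20.2 kcal/mol barrier in electronic energy above the complex of the two partners at ωB97M-V/def2-TZVP//B3LYP-D3(BJ)/ma-def2-SVP (with p functions on hydrogen) in a conductor-like polarizable continuum model of acetonitrile. The geometry's own level allows the same comparison of the two zeros. Counted from the complex of the two partners the barrier in electronic energy at B3LYP-D3(BJ)/ma-def2-SVP (with p functions on hydrogen) in a conductor-like polarizable continuum model of acetonitrile is 4.5 kcal/mol higher than counted from the separated molecules. One caution: in a basis of this size each partner borrows the other's basis functions once the two are close, which lowers the complex and the transition state by a few kcal/mol against the separated molecules (basis-set superposition).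

The next variation leaves the structures untouched and changes only the level. With the saddle point and the minima on both sides kept as optimised at B3LYP-D3(BJ)/ma-def2-SVP (with p functions on hydrogen), the barrier in electronic energy above the separated molecules in a conductor-like polarizable continuum model of acetonitrile comes to 5.0 kcal/mol at B3LYP-D3(BJ)/ma-def2-SVP (with p functions on hydrogen), 18.0 kcal/mol at M06-2X/def2-TZVP, 13.4 kcal/mol at PBE0-D3(BJ)/def2-TZVP, 16.1 kcal/mol at ωB97X-D/def2-TZVP and 16.9 kcal/mol at ωB97M-V/def2-TZVP.

The continuum itself can be varied as well. Going from the gas phase to a conductor-like polarizable continuum model of acetonitrile at B3LYP-D3(BJ)/ma-def2-SVP (with p functions on hydrogen), both on the geometries optimised in a conductor-like polarizable continuum model of acetonitrile, in electronic energy, lowers the barrier, counted from the separated molecules, by 13.4 kcal/mol. Alongside this, going from the gas phase to a conductor-like polarizable continuum model of dichloromethane at B3LYP-D3(BJ)/ma-def2-SVP (with p functions on hydrogen), both on the geometries optimised in a conductor-like polarizable continuum model of acetonitrile, in electronic energy, lowers the barrier, counted from the separated molecules, by 11.7 kcal/mol. Likewise, going from the gas phase to a conductor-like polarizable continuum model of water at B3LYP-D3(BJ)/ma-def2-SVP (with p functions on hydrogen), both on the geometries optimised in a conductor-like polarizable continuum model of acetonitrile, in electronic energy, lowers the barrier, counted from the separated molecules, by 13.7 kcal/mol.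

There remains the place where the step leads. The path closes on a reaction energy in electronic energy between the minima at the two ends of the path at ωB97M-V/def2-TZVP//B3LYP-D3(BJ)/ma-def2-SVP (with p functions on hydrogen) in a conductor-like polarizable continuum model of acetonitrile that comes to -3.6 kcal/mol. The calculation also holds a reaction energy in electronic energy between the minima at the two ends of the path at B3LYP-D3(BJ)/ma-def2-SVP (with p functions on hydrogen) in a conductor-like polarizable continuum model of acetonitrile that comes to -7.8 kcal/mol. The two sides, taken apart, show a reaction energy in electronic energy between the separate, relaxed molecules of the two sides at ωB97M-V/def2-TZVP//B3LYP-D3(BJ)/ma-def2-SVP (with p functions on hydrogen) in a conductor-like polarizable continuum model of acetonitrile that comes to -0.2 kcal/mol. The blind forecast of 4.0 kcal/mol for the reaction energy in electronic energy between the separate, relaxed molecules of the two sides at ωB97M-V/def2-TZVP//B3LYP-D3(BJ)/ma-def2-SVP (with p functions on hydrogen) in a conductor-like polarizable continuum model of acetonitrile was 4.2 kcal/mol too high.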